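`O=[C:2]([N:5]=[N+:7]=[N-:4])[CH2:8]CCc1ccccc1`

C8-N5, C8-C2 and N5-N7 are the bonds to be made and broken in `O=[C:2]([N:5]=[N+:7]=[N-:4])[CH2:8]CCc1ccccc1>>[N:4]#[N:7].O=[C:2]=[N:5][CH2:8]CCc1ccccc1`. As drawn, from left to right, this step is a Curtius rearrangement.

What stands on the left? The single reactant is an acyl azide. C2 is its carbonyl carbon, bonded to the oxygen, to the azide nitrogen N5 and to the methylene carbon C8. The azide group is a chain of three nitrogens, N5, N7 and N4, drawn with a positive formal charge on N7 and a negative one on N4. C8 carries a chain of two further methylene groups that ends in a phenyl ring.

What stands on the right? There are two molecules: dinitrogen, made of N4 and N7, and an isocyanate, in which N5 is bonded to C2 and C8.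

Which bonds are new, and which are gone? C8-N5 forms, as C8 passes from C2 to N5. C8-C2 breaks, and N5-N7 breaks, which cuts the nitrogen chain.

What becomes of the remaining bonds at these atoms? C2-N5 rises to a double bond, which gives C2 two double bonds, one to oxygen and one to N5. N7-N4, drawn double in the azide, is a triple bond in dinitrogen. Neither product carries a formal charge.

The energies are electronic, in the gas phase; reaction energies are differences between the separate, relaxed molecules of the two sides; one set of geometries, optimised at B3LYP-D3(BJ)/def2-SVP, serves both levels.

This step's reaction energy reads -43.3 kcal/mol at B3LYP-D3(BJ)/def2-SVP and -52.6 kcal/mol at ωB97M-V/def2-TZVP; the shift is -9.3 kcal/mol.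

For this class (224 counted steps), shifts run from -9.6 kcal/mol to -8.6 kcal/mol in eight cases of ten, with a median of -9.1 kcal/mol; this step, one of those counted, lies inside that span.

As to a further step of the class, take 9.1 kcal/mol off the value at B3LYP-D3(BJ)/def2-SVP, and the result estimates that step's reaction energy at ωB97M-V/def2-TZVP, usually to within 0.5 kcal/mol, that span's farthest reach from its median; the margin tells how well the one level can stand in for the other in this class, not how accurate either is.

This step by the rule: -43.3 kcal/mol less 9.1 kcal/mol comes to -52.4 kcal/mol, against -52.6 kcal/mol at ωB97M-V/def2-TZVP; the difference, 0.2 kcal/mol, is inside the margin.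

How often such an estimate holds was counted on some computed cases of the class; for further cases it may hold less often.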